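A: Read the reactant `N#C[CH:5]1[O:8][C:3](=O)[NH:7][CH2:2]1` as drawn. It is a five-membered ring. C5 carries the cyano group and the ring oxygen O8. C2 is the neighbouring methylene carbon, bonded to N7, and C3 is the carbonyl carbon between N7 and O8.

B: And the products?

A: An imine, `[H]/[N:7]=[CH:2]/[CH2:5]C#N`, and carbon dioxide, `O=[C:3]=[O:8]`. C5-O8 breaks and N7-C3 breaks. C2-H2 breaks and C5-H2 forms. C2-N7 rises to a double bond, and C3-O8 rises to a double bond.

B: What would one expect of the barrier from that alone?

A: The forecaster reasoned that three single bonds are lost while a hydrogen shifts between neighbouring carbons, so the climb should be costly. It thought that the cyano group would disfavour positive character at C5 and add to the cost.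

B: And the geometry?

A: The forecaster pictured H2 as roughly bridging C2 and C5. It reasoned that N7-C3 has partial double-bond character and should be stretched only a bit at the saddle point. The forecaster concluded that C5-H2 would be further along than N7-C3.

B: Now the calculation.

Bond orders (Wiberg, IAO basis) and IAO charges are ours, at B3LYP-D3(BJ)/def2-SVP on the geometries of the RGD1 data set. The saddle point and the energies are that set's own: electronic energies at B3LYP-D3/TZVP in the gas phase, each side as the set optimised it, each molecule on its own. The set assigned the saddle point to this reaction with a trained classifier, and it reports no path followed from it at a DFT level.

A: The six reacting atoms form a ring at the saddle point, and the optimised structure has C5-H2 at 1.53 Å and C2-H2 at 1.24 Å and N7-C3 at 1.63 Å and C5-O8 at 2.41 Å at the transition state.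

B: How does the hydrogen distance compare with what was said beforehand?

A: The forecast of 1.40 Å for C5-H2 came out 0.13 Å too short, which counts as a hit. For the nitrogen-carbonyl bond, the forecast of 1.50 Å for N7-C3 came out 0.13 Å too short, which counts as a hit.

B: How far has each bond come?

A: For the carbon-oxygen bond, C5-O8 has made 81% of its change in bond order, and C5-O8 is further along than N7-C3 at the transition state. On the hydrogen side, C5-H2 has made 32% of its change in bond order at the transition state, and C2-H2 has made 41% of its change in bond order.

B: And N7-C3?

A: N7-C3 has made 40% of its change in bond order, and C2-H2 and N7-C3 are about equally far along at the transition state. As to the hydrogen transfer against that cleavage, the blind forecast that C5-H2 would be further along than N7-C3 at the transition state has the numbers leaning against it: they put N7-C3 ahead, though not by enough on every measure for a firm call.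

B: Where does the saddle point stand overall?

A: The four forming and breaking bonds have made 48% of their change in bond order on average at the transition state, and this is a central transition state.

B: How high is it?

A: The computed energies give a barrier above the reactant that comes to 72.9 kcal/mol. On that height, the blind forecast of 78.0 kcal/mol for the barrier came out 5.1 kcal/mol too high.

B: And the two sides?

A: The products come with a -5.0 kcal/mol reaction energy. The way back has a reverse barrier above the separate products that comes to 77.9 kcal/mol.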